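The forecaster saw the drawn structures and the bonds that change. It saw no energy, no length and no other number of the calculation. The reaction as drawn is `n1(CCC(COC(=O)C)COC(=O)C)c2nc(Cl)[c:6]([Cl:7])cc2nc1.c1ccc[c:9](c1)[O-:1]>>C(C(COC(C)=O)CCn1c2nc([c:6](cc2nc1)[O:1][c:9]1ccccc1)Cl)OC(C)=O.[Cl-:7]`.

The drawing shows an attack by an anion at an aromatic carbon that bears a halogen.

The substrate has a five-membered ring fused to a six-membered ring that holds one nitrogen. C6 carries Cl7, the neighbouring ring carbon carries the other chlorine, and a side chain with two ester groups hangs from the five-membered ring. Between the two sides, C6-O1 forms and C6-Cl7 breaks.

The forecaster reasoned that C6 lay meta to the pyridine nitrogen. The forecaster argued that negative charge from the attack could not be placed directly on that nitrogen. It judged the other chlorine-bearing carbon to be the activated one. The forecaster thought the neighbouring chlorine and the two rings would give some help to the charge. The forecaster judged phenoxide a rather poor nucleophile. It assumed that the reactants would be well bound to each other, and it reasoned that this should count against the attack. The forecaster expected one transition state with no stable intermediate. It pictured O1 largely bonded to C6, and it pictured Cl7 partly departed. The forecaster guessed a figure for the barrier and for each of the two lengths at the transition state.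

A neural network potential named OrbMol v2 gave both geometries and energies. Barriers start from the two partners' complex, in gas-phase electronic energy, if nothing else is said.

Attack at C6 has a barrier that comes to 25.3 kcal/mol. The blind guess of 27.0 kcal/mol for the barrier lay 1.7 kcal/mol too high. For the whole step the calculation finds a -17.2 kcal/mol reaction energy from start to end of the path, with the products together as one complex. The path was traced from a single initial conformer.

Now for the bonds themselves: charges and Wiberg bond orders were taken from GFN2-xTB. Looking at the two molecules, the substrate has taken up charge at the saddle point, and the phenoxide has given up charge at the saddle point. The saddle point carries a C6-O1 bond order of 0.61 in the transition state, a C6-Cl7 bond order of 0.85 and a C9-O1 bond order of 1.12.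

On the chlorine side, the reactant has C6-Cl7 of length 1.74 Å at the start of the path. The computed saddle point shows a C6-Cl7 length of 1.83 Å at the saddle point. The forecast of 2.13 Å for C6-Cl7 lay 0.30 Å too long.

On the oxygen side, the product has C6-O1 at 1.37 Å at the product end of the path. The saddle point shows C6-O1 measuring 1.67 Å in the transition state. The forecast of 1.85 Å for C6-O1 proved 0.18 Å too long. The potential approximates ωB97M-V in def2-TZVPD. To match DFT on steps of this kind, the energy of the saddle point was lowered by three tenths of a kcal/mol.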